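`[F:3][C:4][F:6].CC(C)(C(=O)C(F)(F)F)[C:2]#[CH:7]`

Start with what you can read off the drawing. C4 in `[F:3][C:4][F:6]` carries the two fluorine atoms F3 and F6. In `[CH:7]#[C:2]C(C)(C)C(=O)C(F)(F)F` you have a terminal triple bond between C7 and C2. C7 bears a hydrogen. C2 bears a quaternary carbon with two methyl groups and a ketone, and that ketone carries a trifluoromethyl group. Written with labels on the reacting atoms, the step is `[F:3][C:4][F:6].CC(C)(C(=O)C(F)(F)F)[C:2]#[CH:7]>>CC(C)(C(=O)C(F)(F)F)[C:2]1=[CH:7][C@@:4]1([F:3])[F:6]`. As drawn, from left to right, this step is an addition of a singlet carbene to an alkyne (a cyclopropene forms). Two bonds form, C4-C7 and C4-C2. The molecule drawn on the right has a three-membered ring with a double bond inside it.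

What would you have said from these structures alone? The forecaster reasoned that the two fluorine atoms would tame the carbene by donating their lone pairs into its empty orbital. The forecaster expected the ketone side to leave the triple bond somewhat electron-poor, and that should slow an electrophilic carbene. The forecaster thought triple bonds poorer partners for carbenes than double bonds. The forecaster inferred a figure for the barrier from these points. The forecaster expected the carbene to lean toward C7 because C2 should be shielded by the quaternary carbon. C4-C7 should therefore form earlier, and C4-C2 should close as the ring shuts. The forecaster expected a single stage with no true intermediate. The forecaster expected an early transition state because the addition should be quite exothermic.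

Let us walk the path now, and you should keep your eye on the two new bonds. Energies are given in electronic energy at B3LYP-D3(BJ)/def2-SVP in the gas phase, unless something else is named, and a barrier is counted from the complex of the two partners. By bond order is meant the Wiberg bond order in the IAO basis, by charge the IAO charge.

Where does the transition state lie? The transition state lies at 37% of the stretch of the path in which the bonds change. Look at C4-C7 and C4-C2: at 37% of the stretch of the path in which the bonds change the electronic energy at B3LYP-D3(BJ)/def2-SVP in the gas phase is 8.9 kcal/mol above the complex of the two partners, with C4-C7 at 2.52 Å (bond order 0.36), C4-C2 at 1.93 Å (0.42). The forecast that the carbene would lean toward C7 does not hold: at the transition state C4 is closer to C2.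

How high is the climb? The calculation gives a barrier of 14.3 kcal/mol in electronic energy above the complex of the two partners at ωB97M-V/def2-TZVP//B3LYP-D3(BJ)/def2-SVP in the gas phase. The path's own profile has a barrier of 8.9 kcal/mol in electronic energy above the complex of the two partners at B3LYP-D3(BJ)/def2-SVP in the gas phase. The blind forecast of 12.0 kcal/mol for the barrier in electronic energy above the complex of the two partners at B3LYP-D3(BJ)/def2-SVP in the gas phase lies 3.1 kcal/mol over the calculated value.

And the position of that saddle point? The blind forecast that the transition state would be early holds: judged by how far the bond changes have come at the transition state, 37% on average (under 40% early, over 60% late), the transition state is early; the per cent of the stretch says where it lies on the way, which is another measure.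

Where does each new bond pass the middle of its change? C4-C7 reaches half of its change at 48% of the stretch of the path in which the bonds change, and C4-C2 reaches half of its change at 42% of that stretch. Now the sequence. The blind forecast that C4-C7 would change before C4-C2 along the path has the numbers leaning against it: they put C4-C2 ahead, though not by enough on every measure for a firm call.

The forecast that the path would run in one stage holds: the path has a single stage.

Then take C4-C7 and C4-C2 once more: at 99% of the stretch of the path in which the bonds change the electronic energy at B3LYP-D3(BJ)/def2-SVP in the gas phase is 24.3 kcal/mol below the complex of the two partners, with C4-C7 at 1.73 Å (bond order 0.86), C4-C2 at 1.41 Å (1.05). The point at 99% of that stretch is not the path's end: its energy stands 27.7 kcal/mol above the minimum at the product end of the path. The step has a reaction energy in electronic energy between the minima at the two ends of the path at B3LYP-D3(BJ)/def2-SVP in the gas phase that comes to -52.0 kcal/mol.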